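`[H]/N=[C:2](/N)[NH:4][CH:3]=[O:9]`

A: Two bonds decide this step: C2-O9 forms and N4-C2 breaks. The reactant is `[H]/N=[C:2](/N)[NH:4][CH:3]=[O:9]` and the product is `[H]/N=[C:2](/N)[O:9]/[CH:3]=[N:4]/[H]`.

B: Read it out for me from the drawing. What is attached to what?

A: In the reactant N4 links C2 to the formyl carbon C3, and C3 carries O9 by a double bond. In the product O9 is the link between C2 and C3. N4 keeps its hydrogen and stays on C3 alone.

B: And what happens inside the formyl unit?

A: N4-C3 rises to a double bond. C3-O9 drops to a single bond. The amidine carbon C2 moves from one end of that unit to the other.

B: Which atoms take part at the saddle point?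

A: C2, N4, C3 and O9. At the saddle point the reacting atoms form a ring of four atoms.

B: Where do the geometries come from?

A: The saddle point and the minima on both sides were optimised at B3LYP-D3(BJ)/def2-SVP in the gas phase. Each other level is a single point on those structures.

B: Then the open questions are these. How high is the barrier, and what does a change of level do to it? State your convention.

A: Throughout, energies are given in electronic energy at B3LYP-D3(BJ)/def2-SVP in the gas phase, unless something else is named, and a barrier is counted from the minimum at the reactant end of the path.

B: Start with the same method minus its correction term, same basis set.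

A: For that change, going from B3LYP-D3(BJ)/def2-SVP to B3LYP/def2-SVP//B3LYP-D3(BJ)/def2-SVP, in electronic energy in the gas phase, moves the barrier, counted from the minimum at the reactant end of the path, by 0.3 kcal/mol, which counts as about the same.

B: What comes next?

A: In the calculation, going from B3LYP-D3(BJ)/def2-SVP to M06-2X/def2-TZVP//B3LYP-D3(BJ)/def2-SVP, in electronic energy in the gas phase, raises the barrier, counted from the minimum at the reactant end of the path, by 1.6 kcal/mol.

B: And the remaining one?

A: There, going from B3LYP-D3(BJ)/def2-SVP to ωB97M-V/def2-TZVP//B3LYP-D3(BJ)/def2-SVP, in electronic energy in the gas phase, moves the barrier, counted from the minimum at the reactant end of the path, by 0.5 kcal/mol, which counts as about the same.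

B: Now the barriers themselves, in the same order of levels.

A: To set them side by side, with the saddle point and the minima on both sides kept as optimised at B3LYP-D3(BJ)/def2-SVP, the barrier in electronic energy above the minimum at the reactant end of the path in the gas phase comes to 56.0 kcal/mol at B3LYP-D3(BJ)/def2-SVP, 56.3 kcal/mol at B3LYP/def2-SVP, 57.6 kcal/mol at M06-2X/def2-TZVP and 55.5 kcal/mol at ωB97M-V/def2-TZVP.

B: What about the energy of the step from end to end, at the geometry's own level?

A: The optimised minima yield a reaction energy of 19.3 kcal/mol in electronic energy between the minima at the two ends of the path at B3LYP-D3(BJ)/def2-SVP in the gas phase.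

B: And without the correction term?

A: That single point has a reaction energy of 19.0 kcal/mol in electronic energy between the minima at the two ends of the path at B3LYP/def2-SVP//B3LYP-D3(BJ)/def2-SVP in the gas phase.

B: Then the last two levels.

A: One comes out with a reaction energy of 16.7 kcal/mol in electronic energy between the minima at the two ends of the path at M06-2X/def2-TZVP//B3LYP-D3(BJ)/def2-SVP in the gas phase, and the other with a reaction energy of 17.4 kcal/mol in electronic energy between the minima at the two ends of the path at ωB97M-V/def2-TZVP//B3LYP-D3(BJ)/def2-SVP in the gas phase.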